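Begin with what is drawn, and claim nothing beyond it: `c1cc(C)ccc1C(=O)N(C)[C@@H]1[C@@]2(N(CCC2)C)[CH2:4]CCC1.c1ccc2C(=O)[N:1]([O:7])C(c2c1)=O>>C1[C@@]2([CH:4]CCC[C@@H]2N(C)C(=O)c2ccc(C)cc2)N(CC1)C.c1c2C([N:1](C(c2ccc1)=O)[OH:7])=O`. The substrate is built on a six-membered carbon ring that shares one spiro carbon with a five-membered ring holding a nitrogen with a methyl group. C4 is a ring methylene, bonded to H4 and to a second hydrogen, and its two carbon neighbours are that spiro carbon and another ring methylene. The other ring neighbour of the spiro carbon bears an amide nitrogen, which in turn carries a methyl group and a benzoyl group with a methyl substituent on its ring. In the phthalimide oxyl, O7 sits on N1, and N1 stands between the two carbonyl groups of the imide ring.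

This is a hydrogen atom transfer to the phthalimide N-oxyl radical. C4-H4 breaks and H4-O7 forms. In one product C4 is left with a single hydrogen and an open valence; in the other, O7 carries the former H4.

What do the nitrogen on the spiro carbon and the amide group do to this hydrogen? The drawing cannot say, and a sceptic leaves that question open. What can be asked of the calculation is geometry. How long is the bond that breaks? The optimised structures have a C4-H4 length of 1.09 Å at the reactant end and a C4-H4 distance of 1.31 Å at the saddle point. And the bond that forms? Here the calculation finds H4-O7 measuring 1.22 Å at the saddle and an H4-O7 distance of 0.98 Å at the product end of the path.

N1-O7 is drawn single on both sides, so does the drawing tell the whole story of that bond? The computed structures give N1-O7 of length 1.25 Å at the path's reactant end, an N1-O7 distance of 1.33 Å in the transition structure and an N1-O7 distance of 1.36 Å at the path's product end.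

What remains to be known is the price of the step. Energies come next, and energies are gas-phase free energy (1 atm, 298 K, Grimme's treatment of low modes), counted from the complex of the two partners. OrbMol v2 (a neural network potential) supplied both geometries and energies. The potential approximates ωB97M-V with def2-TZVPD. A small network taught on like steps at the potential's target DFT level adjusted the electronic energies and left the geometries unchanged. How high is the transition state? The step costs a barrier of 19.3 kcal/mol. And where do the products stand? The calculation assigns them a 13.9 kcal/mol reaction energy, between the path's two minima, the products staying together as one complex. Just one starting arrangement and conformer of the partners was followed. Thermal terms were taken from the potential without the correction.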